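`C[O:8][N:2](O)[CH2:6][NH2:4]`

Right, the structures. N2 carries three groups: the methoxy oxygen O8, a hydroxyl group and the methylene carbon C6. C6 in turn carries the amino nitrogen N4. The methyl group stays on O8 on both sides, and the hydroxyl group stays on N2. Here is the reaction as drawn: `C[O:8][N:2](O)[CH2:6][NH2:4]>>C[O:8][CH2:6][N:2](O)[NH2:4]`. I read the changes off the two sides. N2-O8 breaks. C6-N4 breaks. N2-N4 forms. C6-O8 forms. That is two bonds broken and two bonds formed, with O8 and N4 trading places between N2 and C6. N4 starts on carbon and ends on nitrogen. O8 starts on nitrogen and ends on carbon. So the atoms are the same on both sides, and only their connections differ. In the calculation the reacting atoms form a ring of four atoms at the transition state. Three things stay open for me: where that transition state lies, how high it stands, and in what order the four bonds go. I need my terms fixed now. Energies are given in electronic energy at B3LYP-D3(BJ)/def2-SVP in the gas phase, unless something else is named, and a barrier is counted from the minimum at the reactant end of the path. And bond orders are Wiberg bond orders in the IAO basis.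

I take N2-O8 and C6-N4 now, the two bonds that break. At 49% of the stretch of the path in which the bonds change the electronic energy at B3LYP-D3(BJ)/def2-SVP in the gas phase is 73.0 kcal/mol above the minimum at the reactant end of the path, with N2-N4 at 2.08 Å (bond order 0.32), C6-O8 at 1.98 Å (0.21), C6-N4 at 1.74 Å (0.66), N2-O8 at 2.17 Å (0.34). Where does the transition state lie? The transition state lies at 56% of the stretch of the path in which the bonds change. How high is it? The climb comes out as a barrier of 76.3 kcal/mol in electronic energy above the minimum at the reactant end of the path at B3LYP-D3(BJ)/def2-SVP in the gas phase. Beside that figure stands a barrier of 84.3 kcal/mol in electronic energy above the minimum at the reactant end of the path at ωB97M-V/def2-TZVP//B3LYP-D3(BJ)/def2-SVP in the gas phase. Is the transition state early, central or late? Judged by how far the bond changes have come at the transition state, 51% on average (under 40% early, over 60% late), the transition state is central; the per cent of the stretch says where it lies on the way, which is another measure. Which bonds stand further along at the transition state? N2-O8 is further along than N2-N4 at the transition state, and C6-N4 is further along than C6-O8 at the transition state.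

Do the bonds change together or one after the other? Along the path N2-N4 lags behind N2-O8, and along the path N2-O8 changes before C6-O8. Where is each bond half changed? N2-O8 is half changed at 36% of the stretch of the path in which the bonds change, and C6-N4 is half changed at 54% of that stretch. On the forming side, C6-O8 is half changed at 62% of that stretch, and N2-N4 is half changed at 63% of that stretch. The path has a single stage.

Now I turn to N2-N4 and C6-O8, the two new bonds. At 74% of the stretch of the path in which the bonds change the electronic energy at B3LYP-D3(BJ)/def2-SVP in the gas phase is 53.8 kcal/mol above the minimum at the reactant end of the path, with N2-N4 at 1.94 Å (bond order 0.73), C6-O8 at 1.66 Å (0.74), C6-N4 at 2.04 Å (0.14), N2-O8 at 2.25 Å (0.07). The point at 74% of that stretch is not the path's end: its energy stands 64.5 kcal/mol above the minimum at the product end of the path. The step has a reaction energy of -10.7 kcal/mol in electronic energy between the minima at the two ends of the path at B3LYP-D3(BJ)/def2-SVP in the gas phase.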